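I look at what is drawn: `N#CC[N:9]=[N+:1]=[N-:6].c1cc([C:4]#[CH:5])co1>>N#CC[n:9]1[n:1][n:6][cH:5][c:4]1-c1ccoc1`. N9 carries the cyanomethyl group. C4 carries the furan ring, and C5 carries a hydrogen. N6 is the free end of the azide, and N1 stands between N9 and N6. N9-C4 forms and N6-C5 forms. The new ring holds N9, N1, N6, C5 and C4, so it has five atoms. The furan ring and the cyanomethyl group end up on neighbouring ring atoms.

As drawn, from left to right, this step is a 1,3-dipolar cycloaddition of an azide to an alkyne.

How high is the climb? For the barrier, the forecaster reasoned that the cyanomethyl group would lower the frontier orbitals of the azide. It reasoned that the furan ring would make the alkyne easier to bend. It expected a cost from bringing the cyanomethyl group and the furan ring side by side. For the reaction energy, the forecaster expected an exothermic step. It reasoned that two sigma bonds would replace two pi bonds and that a new triazole ring would add to the gain.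

Before any number I fix the terms: what follows is electronic energy at ωB97M-V/def2-TZVP on geometries from B3LYP-D3(BJ)/def2-SVP in the gas phase, with each barrier counted from the separated molecules, wherever nothing else is named. The calculation gives an 18.0 kcal/mol barrier at ωB97M-V/def2-TZVP//B3LYP-D3(BJ)/def2-SVP in the gas phase, in electronic energy, above the separated molecules. The blind forecast of 22.0 kcal/mol for the barrier in electronic energy above the separated molecules at ωB97M-V/def2-TZVP//B3LYP-D3(BJ)/def2-SVP in the gas phase was 4.0 kcal/mol too high.

I stay with this saddle point and swap the kind of energy. One step on, I have an 18.6 kcal/mol barrier at ωB97M-V/def2-TZVP//B3LYP-D3(BJ)/def2-SVP in the gas phase, in electronic energy with zero-point energy, above the separated molecules. Next I write down an 18.3 kcal/mol barrier at ωB97M-V/def2-TZVP//B3LYP-D3(BJ)/def2-SVP in the gas phase, in enthalpy, above the separated molecules. Then I reach a 30.2 kcal/mol barrier at ωB97M-V/def2-TZVP//B3LYP-D3(BJ)/def2-SVP in the gas phase, in free energy (harmonic, 1 atm), above the separated molecules.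

The treatment after Grimme places each vibration's entropy between that of a harmonic oscillator and that of a free rotor, the softer the vibration the closer to the rotor, while zero-point energy and enthalpy stay harmonic. With it I get a 31.6 kcal/mol barrier at ωB97M-V/def2-TZVP//B3LYP-D3(BJ)/def2-SVP in the gas phase, in free energy (low modes after Grimme, 1 atm), above the separated molecules.

The standard state is my last switch. The harmonic treatment then yields a 28.3 kcal/mol barrier at ωB97M-V/def2-TZVP//B3LYP-D3(BJ)/def2-SVP in the gas phase, in free energy (harmonic, 1 M), above the separated molecules. The treatment after Grimme yields a 29.7 kcal/mol barrier at ωB97M-V/def2-TZVP//B3LYP-D3(BJ)/def2-SVP in the gas phase, in free energy (low modes after Grimme, 1 M), above the separated molecules.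

I go back to the bare electronic energy and change the method. Level after level on the same structures (the saddle point and the minima on both sides, from B3LYP-D3(BJ)/def2-SVP), the barrier in electronic energy above the separated molecules in the gas phase reads 12.2 kcal/mol at B3LYP-D3(BJ)/def2-SVP, 17.6 kcal/mol at B3LYP/6-31G(d), 16.1 kcal/mol at M06-2X/6-31G(d), 16.2 kcal/mol at ωB97X-D/def2-SVP and 18.0 kcal/mol at ωB97M-V/def2-TZVP. Now I take each one against the level of the geometry. First, set against B3LYP-D3(BJ)/def2-SVP, B3LYP/6-31G(d)//B3LYP-D3(BJ)/def2-SVP raises the barrier, counted from the separated molecules, by 5.4 kcal/mol; both barriers are in electronic energy in the gas phase. Next, set against B3LYP-D3(BJ)/def2-SVP, M06-2X/6-31G(d)//B3LYP-D3(BJ)/def2-SVP raises the barrier, counted from the separated molecules, by 3.9 kcal/mol; both barriers are in electronic energy in the gas phase. Then, set against B3LYP-D3(BJ)/def2-SVP, ωB97X-D/def2-SVP//B3LYP-D3(BJ)/def2-SVP raises the barrier, counted from the separated molecules, by 4.0 kcal/mol; both barriers are in electronic energy in the gas phase.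

Solvent comes last, with four continuum models in turn. I start here: the barrier, counted from the separated molecules, rises by 1.5 kcal/mol on the way from the gas phase into a conductor-like polarizable continuum model of toluene, at B3LYP-D3(BJ)/def2-SVP, in electronic energy. I note the second: the barrier, counted from the separated molecules, moves by 0.5 kcal/mol on the way from the gas phase into the SMD (solvation model based on density) continuum model of toluene, at B3LYP-D3(BJ)/def2-SVP, in electronic energy: the two values count as about the same. On to the third: the barrier, counted from the separated molecules, rises by 2.6 kcal/mol on the way from the gas phase into a conductor-like polarizable continuum model of acetonitrile, at B3LYP-D3(BJ)/def2-SVP, in electronic energy. I close with the fourth: the barrier, counted from the separated molecules, rises by 1.7 kcal/mol on the way from the gas phase into the SMD (solvation model based on density) continuum model of acetonitrile, at B3LYP-D3(BJ)/def2-SVP, in electronic energy.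

Where does the step lead? I land on a reaction energy of -67.3 kcal/mol at ωB97M-V/def2-TZVP//B3LYP-D3(BJ)/def2-SVP in the gas phase, in electronic energy, between the minima at the two ends of the path. I also note a reaction energy of -66.1 kcal/mol at B3LYP-D3(BJ)/def2-SVP in the gas phase, in electronic energy, between the minima at the two ends of the path. I finally count a reaction energy of -73.8 kcal/mol at ωB97M-V/def2-TZVP//B3LYP-D3(BJ)/def2-SVP in the gas phase, in electronic energy, between the separate, relaxed molecules of the two sides. The blind forecast of -60.0 kcal/mol for the reaction energy in electronic energy between the separate, relaxed molecules of the two sides at ωB97M-V/def2-TZVP//B3LYP-D3(BJ)/def2-SVP in the gas phase was 13.8 kcal/mol too high.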